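`[H]/N=[N:7]\[CH2:5][CH:2](N)[OH:4]`

Before any number is worth believing, it has to be clear what is being asked of the molecule. Four atoms carry the whole event: C2, C5, N7 and O4, and at the saddle point the reacting atoms form a ring of four atoms. In the reactant `[H]/N=[N:7]\[CH2:5][CH:2](N)[OH:4]` the methylene carbon C5 is bonded to N7 on one side and to C2 on the other, and C2 bears the amino group and the hydroxyl oxygen O4. The products are `N[CH:2]=[CH2:5]` and `[H]/N=[N:7]\[OH:4]`. Reading one side against the other gives the list of changes. O4-N7 forms. C5-N7 breaks. C2-O4 breaks. C2-C5 rises to a double bond. The hydroxyl group thus leaves its carbon and arrives on nitrogen, while the two carbons stay with each other and with the amino group.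

That much can be read from the drawn structures. What they leave open is the cost. How high is the climb to a saddle point in which two bonds are given up and one is made? And how much does that height depend on the level at which it is evaluated?

A sceptic first wants the convention fixed, and it is this: what follows is electronic energy at B3LYP-D3(BJ)/def2-SVP in the gas phase wherever nothing else is named, with each barrier counted from the minimum at the reactant end of the path. The saddle point and the minima on both sides of it were optimised at that level, and every other level is a single point on those geometries.

What does the geometry's own level say about the climb? The calculation gives a 76.6 kcal/mol barrier in electronic energy above the minimum at the reactant end of the path at B3LYP-D3(BJ)/def2-SVP in the gas phase. What remains when the same functional is taken bare of its dispersion term? The calculation then gives a 77.0 kcal/mol barrier in electronic energy above the minimum at the reactant end of the path at B3LYP/def2-SVP//B3LYP-D3(BJ)/def2-SVP in the gas phase. What do the two other functionals with their own basis set make of it? For one of them the calculation gives a 90.1 kcal/mol barrier in electronic energy above the minimum at the reactant end of the path at M06-2X/def2-TZVP//B3LYP-D3(BJ)/def2-SVP in the gas phase. For the other it gives an 87.3 kcal/mol barrier in electronic energy above the minimum at the reactant end of the path at ωB97M-V/def2-TZVP//B3LYP-D3(BJ)/def2-SVP in the gas phase.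

Next comes the balance between the two ends of the path. What do the products cost against the reactant? The calculation gives a reaction energy of 20.6 kcal/mol in electronic energy between the minima at the two ends of the path at B3LYP-D3(BJ)/def2-SVP in the gas phase. Next it gives a reaction energy of 19.1 kcal/mol in electronic energy between the minima at the two ends of the path at B3LYP/def2-SVP//B3LYP-D3(BJ)/def2-SVP in the gas phase. Then it gives a reaction energy of 26.0 kcal/mol in electronic energy between the minima at the two ends of the path at M06-2X/def2-TZVP//B3LYP-D3(BJ)/def2-SVP in the gas phase. Finally it gives a reaction energy of 24.5 kcal/mol in electronic energy between the minima at the two ends of the path at ωB97M-V/def2-TZVP//B3LYP-D3(BJ)/def2-SVP in the gas phase.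

Now the barriers can be set against the geometry's own level. As for dispersion, at B3LYP-D3(BJ)/def2-SVP, in electronic energy, the D3(BJ) dispersion term moves the barrier, counted from the minimum at the reactant end of the path, by 0.4 kcal/mol, which counts as about the same. By the calculation, going from B3LYP-D3(BJ)/def2-SVP to M06-2X/def2-TZVP//B3LYP-D3(BJ)/def2-SVP, in electronic energy in the gas phase, raises the barrier, counted from the minimum at the reactant end of the path, by 13.6 kcal/mol. By the same reckoning, going from B3LYP-D3(BJ)/def2-SVP to ωB97M-V/def2-TZVP//B3LYP-D3(BJ)/def2-SVP, in electronic energy in the gas phase, raises the barrier, counted from the minimum at the reactant end of the path, by 10.7 kcal/mol.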